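`CC(C)=C(C)N[CH:9](N)[OH:7]`

Look at the ring in which everything happens: at the saddle point the reacting atoms C9, O7, H7 and H9 form a ring of four atoms. Here is the whole step, `CC(C)=C(C)N[CH:9](N)[OH:7]>>CC(C)=C(C)N[C:9](N)=[O:7].[H][H]`. What do you read off the structures? In the reactant `CC(C)=C(C)N[CH:9](N)[OH:7]` the carbon C9 carries two nitrogen atoms, the hydrogen H9 and the hydroxyl oxygen O7, and O7 carries H7. On the product side you find `CC(C)=C(C)N[C:9](N)=[O:7]` and the small molecule `[H][H]`. So C9-H9 breaks and O7-H7 breaks. H7-H9 forms, and the two hydrogens leave as a pair. C9-O7 rises to a double bond. The alkene with its methyl groups, on the other side of the nitrogen, is drawn the same on both sides of the arrow.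

Where do the geometries come from? The saddle point and the minima on both sides of it were optimised at B3LYP-D3(BJ)/def2-SVP in the gas phase; every other level enters as a single point on those structures.

Now you can put the questions. How high is the climb through this ring at the level of the geometries? What do the other two levels give for it, and by how much does each differ? One convention before any energy: energies are given in electronic energy at B3LYP-D3(BJ)/def2-SVP in the gas phase, unless something else is named, and a barrier is counted from the minimum at the reactant end of the path.

Take the barriers one level after another. At the saddle point's own level the calculation finds a barrier of 55.6 kcal/mol in electronic energy above the minimum at the reactant end of the path at B3LYP-D3(BJ)/def2-SVP in the gas phase. Next you have a barrier of 56.7 kcal/mol in electronic energy above the minimum at the reactant end of the path at B3LYP/def2-SVP//B3LYP-D3(BJ)/def2-SVP in the gas phase. The third level yields a barrier of 62.8 kcal/mol in electronic energy above the minimum at the reactant end of the path at M06-2X/def2-TZVP//B3LYP-D3(BJ)/def2-SVP in the gas phase.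

And the reaction energies, in the same order? The step comes out with a -8.6 kcal/mol reaction energy in electronic energy between the minima at the two ends of the path at B3LYP-D3(BJ)/def2-SVP in the gas phase. Beside it stands a -9.3 kcal/mol reaction energy in electronic energy between the minima at the two ends of the path at B3LYP/def2-SVP//B3LYP-D3(BJ)/def2-SVP in the gas phase. The third entry is a -3.9 kcal/mol reaction energy in electronic energy between the minima at the two ends of the path at M06-2X/def2-TZVP//B3LYP-D3(BJ)/def2-SVP in the gas phase.

That leaves the shifts of the barrier. As the computed values stand, going from B3LYP-D3(BJ)/def2-SVP to B3LYP/def2-SVP//B3LYP-D3(BJ)/def2-SVP, in electronic energy in the gas phase, raises the barrier, counted from the minimum at the reactant end of the path, by 1.2 kcal/mol. For the remaining level, going from B3LYP-D3(BJ)/def2-SVP to M06-2X/def2-TZVP//B3LYP-D3(BJ)/def2-SVP, in electronic energy in the gas phase, raises the barrier, counted from the minimum at the reactant end of the path, by 7.3 kcal/mol.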